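`C[C-:10]([N+:8](CC#N)=[CH2:4])[CH:3]=[C:7](C)[CH3:6]`

The bond H6-C6 has to break and the bond H6-C4 has to form in the step `C[C-:10]([N+:8](CC#N)=[CH2:4])[CH:3]=[C:7](C)[CH3:6]>>C/[C:10]([N:8](CC#N)[CH3:4])=[CH:3]/[C:7](C)=[CH2:6]`. As drawn, from left to right, this step is a [1,6] shift of hydrogen from a methyl group, cis to the dipole on the far carbon of the vinyl group, to the methylene end of a vinyl azomethine ylide, giving an N-methyl-1-aminodiene.

The drawn reactant carries a formal negative charge on C10 and a formal positive charge on N8. N8 is double-bonded to the methylene carbon C4 and also bears the cyanomethyl group. C10 bears a methyl group and is joined to C3, which is double-bonded to C7. C7 carries two methyl groups, and C6 is one of them. In the drawn product C4 is a methyl group on N8, C6-C7 and C3-C10 are double bonds, and C7-C3 and N8-C4 are single bonds.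

The transfer of H6 has two end points, H6-C6 at 1.12 Å at the reactant end of the path and H6-C4 at 1.10 Å at the product end of the path. Where does the hydrogen stand between its two carbons at the saddle point, and how far has each bond come? The optimised structure has H6-C4 at 1.57 Å and H6-C6 at 1.25 Å at the transition state. For the progress of these bonds, by bond order is meant the Wiberg bond order in the IAO basis, by charge the IAO charge, at B3LYP-D3(BJ)/def2-SVP. H6-C4 has covered 28% of the way to its product bond order at the transition state, and H6-C6 has covered 29% of the way to its product bond order. H6-C6 and H6-C4 are about equally far along at the transition state. On average the two forming and breaking bonds stand at 29% of their change in bond order at the transition state, and this is an early transition state.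

What has happened meanwhile in the heavy-atom framework? The saddle point has a bond order of 1.24 for C6-C7 at the transition state and a bond order of 1.36 for C3-C10. Beside these stand a bond order of 1.47 for C7-C3 and a bond order of 1.20 for N8-C4.

Does the hydrogen carry a distinct charge as it travels? The calculation assigns 0.13 e on H6 at the reactant end of the path and 0.14 e on H6 at the transition state. Is there any intermediate on the way? The path runs in one stage.

How high is the saddle point, and where does the step end? Here the level is M06-2X/def2-TZVP//B3LYP-D3(BJ)/def2-SVP in the gas phase, energies are told in electronic energy and a barrier is measured from the reactant at its lowest located minimum, save where something else is named. The step has a barrier of 9.3 kcal/mol in electronic energy above the reactant at its lowest located minimum at M06-2X/def2-TZVP//B3LYP-D3(BJ)/def2-SVP in the gas phase. It closes with a -27.3 kcal/mol reaction energy in electronic energy between the reactant and the product, each at its lowest located minimum at M06-2X/def2-TZVP//B3LYP-D3(BJ)/def2-SVP in the gas phase.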